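Both reactions start from the same molecule, `[CH2-:8][N+:2]#[C:5]c1ccc(F)cc1`, which has a fluorinated benzene ring on C5, the nitrogen N2 next to C5, and a methylene end C8. N2 bears the formal positive charge and C8 the formal negative one. The 2-pyridyl member is drawn with its labels as `Fc1ccc([C:5]#[N+:2][CH2-:8])cc1.c1ccc([C:9]#[CH:7])nc1>>Fc1ccc([C:5]2=[N:2][CH2:8][C:9](c3ccccn3)=[CH:7]2)cc1`. The methoxymethyl member takes the alkyne `C#CCOC` and is drawn as `Fc1ccc([C:5]#[N+:2][CH2-:8])cc1.COC[C:9]#[CH:7]>>COC[C:9]1=[CH:7][C:5](c2ccc(F)cc2)=[N:2][CH2:8]1`. In each reaction C5-C7 and C8-C9 form. The product of the 2-pyridyl member, `Fc1ccc([C:5]2=[N:2][CH2:8][C:9](c3ccccn3)=[CH:7]2)cc1`, contains a five-membered ring. The one change is the group on C9, an atom that gains a bond: a 2-pyridyl ring joined directly to C9 in one member, a methoxymethyl group in the other. In the methoxymethyl group a methylene carbon stands between C9 and the ether oxygen. C7 carries a hydrogen in both members.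

The forecaster pictured donation from the dipole into the empty orbital of the alkyne. The forecaster reasoned that a better acceptor alkyne would give a lower barrier. It reasoned that the 2-pyridyl group would lower that orbital through conjugation with the triple bond. It reasoned that the methoxymethyl group would act much like an alkyl substituent and would leave the alkyne close to an unactivated one. The forecaster concluded that the 2-pyridyl member would have the lower barrier, and it guessed a definite size for the gap.

The setting, unless another is named: electronic energy, ωB97M-V/def2-TZVP//B3LYP-D3(BJ)/def2-SVP, the gas phase, with a barrier measured from the separated molecules. The blind forecast that the 2-pyridyl member would have the lower barrier holds: the barrier in electronic energy above the separated molecules at ωB97M-V/def2-TZVP//B3LYP-D3(BJ)/def2-SVP in the gas phase for the 2-pyridyl member, 5.9 kcal/mol, is lower than that for the methoxymethyl member, 7.2 kcal/mol. On the size of that gap, the blind forecast of 4.0 kcal/mol for the gap by which the 2-pyridyl member would lie below the other, both barriers taken in electronic energy above the separated molecules at ωB97M-V/def2-TZVP//B3LYP-D3(BJ)/def2-SVP in the gas phase, came out 2.7 kcal/mol too large. In the calculation, the barrier in electronic energy above the separated molecules at ωB97M-V/def2-TZVP//B3LYP-D3(BJ)/def2-SVP in the gas phase of the 2-pyridyl member lies 1.3 kcal/mol below that of the methoxymethyl member.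

Now the transition states. Charges are IAO charges and bond orders are Wiberg bond orders in the IAO basis, at B3LYP-D3(BJ)/def2-SVP. The group stands on C9, one end of the new bond C8-C9, and the other new bond C5-C7 closes the ring at C7. C5-C7 and C8-C9 are about equally far along at the transition state of the methoxymethyl member. For the evenness of the two bonds, the synchronicity at the transition state of the methoxymethyl member, 0.99, is larger than that at the transition state of the 2-pyridyl member, 0.80. As to the place on the path, the transition state is early in both members. The two members are about the same in the mean share of their change in bond order that the two forming bonds have made, the charge on C5 and the charge on C9, all at the transition state. At the terminal carbon of the alkyne, the charge on C7 at the transition state of the methoxymethyl member, -0.24 e, is more negative than that at the transition state of the 2-pyridyl member, -0.21 e. The methylene end of the other partner shows a charge of -0.25 e on C8 at the transition state of the methoxymethyl member and a charge of -0.23 e on C8 at the transition state of the 2-pyridyl member.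

For the whole step, the reaction energy in electronic energy between the separate, relaxed molecules of the two sides at ωB97M-V/def2-TZVP//B3LYP-D3(BJ)/def2-SVP in the gas phase for the 2-pyridyl member, -100.1 kcal/mol, is lower than that for the methoxymethyl member, -97.7 kcal/mol. The barrier in electronic energy above the separated molecules at B3LYP-D3(BJ)/def2-SVP in the gas phase for the 2-pyridyl member, 2.1 kcal/mol, is lower than that for the methoxymethyl member, 4.3 kcal/mol.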